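`Fc1c(F)c(F)c(CC[S@@H+:5][SiH2-:4])c(F)c1F`

Start at the reacting atoms: S5 carries H5, Si4 and a methylene group, and Si4 carries two further hydrogens besides its bond to S5. The reaction as drawn: `Fc1c(F)c(F)c(CC[S@@H+:5][SiH2-:4])c(F)c1F>>Fc1c(F)c(F)c(CC[S:5][SiH3:4])c(F)c1F`. The step drawn here, read from left to right, is a shift of a hydrogen from sulfur to silicon in the Lewis adduct of a silylene with a single thiol molecule, the second half of the insertion into the S-H bond, computed in the gas phase. Both reacting atoms hold a formal charge in the reactant, positive on S5 and negative on Si4, and the two cancel over the molecule. From S5 the chain runs through two methylene groups to a six-membered benzene ring. Fluorine stands on five of the ring carbons, and the sixth ring carbon holds the chain, so the aryl group is pentafluorophenyl. H5 is the reacting hydrogen: S5-H5 breaks and Si4-H5 forms in the same step. On the product side S5 has two bonds, to the methylene carbon and to Si4, and is formally neutral. Si4 now has four bonds, to S5, to the former H5 and to its two original hydrogens, and it is formally neutral too. The product is a thioether with a silyl group on sulfur. The zero of every barrier is the reactant at its lowest located minimum; no structure was relaxed in a solvent model: each such model acts on the gas-phase geometries as they are; the level is B3LYP-D3(BJ)/def2-SVP throughout, and the kind of energy is electronic. From the gas phase to a conductor-like polarizable continuum model of acetonitrile this step's barrier goes from 15.3 kcal/mol to 19.3 kcal/mol: the change of medium shifts the barrier by +4.0 kcal/mol. Among the steps counted for the class, 141 in all, the barrier shifts by a median of +3.7 kcal/mol, in eight of ten steps by +2.8 kcal/mol to +4.6 kcal/mol; this step belongs to those counted and lies within that span. As for a further step of this class, its barrier in the gas phase plus 3.7 kcal/mol stands for the one in the conductor-like model of acetonitrile; the margin on that is 0.9 kcal/mol, the farthest that the span runs from its median; such a margin leaves the continuum model's own error aside. With this step's own numbers the rule reads 15.3 kcal/mol plus 3.7 kcal/mol, or 19.0 kcal/mol, and the calculation in the conductor-like model of acetonitrile has 19.3 kcal/mol, and that leaves 0.3 kcal/mol, inside the margin; the barrier in the gas phase, left as it is, lies 4.0 kcal/mol from the value computed in the conductor-like model of acetonitrile.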